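Which bonds have to be broken and made in `CC(C)[C@]1(C)C[C@H:1]2[CH:9]=[CH:4][C@@H:5]1[C:8](=O)[O:7]2>>O=[C:8]=[O:7].CC(C)[C@]1(C)C[CH:1]=[CH:9][CH:4]=[CH:5]1`, and what barrier does the calculation give for the step?

As drawn, from left to right, this step is a retro-Diels-Alder loss of carbon dioxide from the bicyclic adduct of a 2-pyrone and an alkene.

C5-C8 and C1-O7 are the two bonds that break. The bonds to be made are double bonds between atoms already joined: C5-C4 rises to a double bond, C9-C1 rises to a double bond, and O7-C8 rises to a double bond, while C4-C9 drops to a single bond.

In the reactant, C1 and C5 are bridgeheads linked by three bridges of two atoms each. One bridge is the alkene, C9 and C4. The second is a cyclic ester, with the carbonyl carbon C8 on C5 and the ring oxygen O7 on C1. The third is a methylene group on C1 and a quaternary carbon on C5, and that quaternary carbon carries a methyl and an isopropyl group.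

Carbon dioxide is one product, made of C8, O7 and the carbonyl oxygen. The other is a ring of six carbons with two conjugated double bonds. C1 and C5 now each bear one hydrogen and stand at the ends of that diene.

Gas phase, electronic energies, barriers from the reactant at its lowest located minimum; the geometries come from B3LYP-D3(BJ)/def2-SVP.

The barrier of this step: 38.5 kcal/mol at M06-2X/def2-TZVP; 37.9 kcal/mol at ωB97M-V/def2-TZVP; the move, -0.6 kcal/mol.

Over 244 steps of the class, computed alike, that change has a median of -0.5 kcal/mol; its middle eight tenths run from -0.7 kcal/mol to -0.2 kcal/mol: this step lies inside that span.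

For a next step of this class computed alike, add the class's median to its barrier at M06-2X/def2-TZVP and allow 0.3 kcal/mol either way for the barrier at ωB97M-V/def2-TZVP: the sum lay that near in eight of ten or more of the steps counted.

This step's own barriers, 38.5 kcal/mol at M06-2X/def2-TZVP and 37.9 kcal/mol at ωB97M-V/def2-TZVP, differ by 0.6 kcal/mol; adding the median gives 38.0 kcal/mol and leaves 0.1 kcal/mol: within the allowance.

This step is itself among the 244 steps counted.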